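`[H]/N=[C:1](\[N:6](N)N)[N:3](C)[C:7](=C)N`

Notes to self on the bond bookkeeping. N6-C7 forms. N3-C7 breaks and N6-C1 breaks. That makes one new bond and two lost bonds in the same step. The full labelled reaction is `[H]/N=[C:1](\[N:6](N)N)[N:3](C)[C:7](=C)N>>C[N:3]=[C:1]=N.C=[C:7](N)[N:6](N)N`.

Reading the reactant `[H]/N=[C:1](\[N:6](N)N)[N:3](C)[C:7](=C)N`: C1 is the central carbon. It carries an imine nitrogen, the nitrogen N6 with its two amino groups, and the nitrogen N3 with its methyl group. N3 is also bonded to C7, the carbon that carries a methylene end and an amino group. The chain N6, C1, N3, C7 is already connected through three bonds, and the new bond joins its two ends. At the saddle point the reacting atoms form a ring of four atoms: C1, N3, C7 and N6.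

What comes out are two fragments. One is `C[N:3]=[C:1]=N`, in which N3 keeps its methyl group and N3-C1 rises to a double bond. The other is `C=[C:7](N)[N:6](N)N`, where C7 has swapped N3 for N6. In effect the group on C7 is handed from one nitrogen of C1 to the other, and C1 lets go of N6.

All structures, meaning the saddle point and the minima on both sides of it, were optimised at B3LYP-D3(BJ)/def2-SVP. Every other level is a single point on those same structures.

Open questions for later reference. How high is the barrier of this four-atom exchange? How far does that number differ when the level is changed? What is the energy difference between the two ends of the path?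

Convention for the energies: what follows is electronic energy at B3LYP-D3(BJ)/def2-SVP in the gas phase wherever nothing else is named, with each barrier counted from the minimum at the reactant end of the path.

Shifts come ahead of the absolute values, starting with the level closest in name to the geometry's own. In electronic energy in the gas phase, the change from B3LYP-D3(BJ)/def2-SVP to B3LYP/def2-SVP//B3LYP-D3(BJ)/def2-SVP moves the barrier, counted from the minimum at the reactant end of the path, by 0.7 kcal/mol, which counts as about the same. Next level: in electronic energy in the gas phase, the change from B3LYP-D3(BJ)/def2-SVP to M06-2X/def2-TZVP//B3LYP-D3(BJ)/def2-SVP raises the barrier, counted from the minimum at the reactant end of the path, by 2.5 kcal/mol. Then the remaining one: in electronic energy in the gas phase, the change from B3LYP-D3(BJ)/def2-SVP to ωB97M-V/def2-TZVP//B3LYP-D3(BJ)/def2-SVP moves the barrier, counted from the minimum at the reactant end of the path, by 0.1 kcal/mol, which counts as about the same.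

Now the barriers themselves, in the same order of levels: keeping the structures of the saddle point and of the minima on both sides as B3LYP-D3(BJ)/def2-SVP gave them, the barrier in electronic energy above the minimum at the reactant end of the path in the gas phase is 64.1 kcal/mol at B3LYP-D3(BJ)/def2-SVP, 64.8 kcal/mol at B3LYP/def2-SVP, 66.6 kcal/mol at M06-2X/def2-TZVP and 64.2 kcal/mol at ωB97M-V/def2-TZVP.

Reaction energies get their own paragraph. The geometry's own level yields a 14.7 kcal/mol reaction energy in electronic energy between the minima at the two ends of the path at B3LYP-D3(BJ)/def2-SVP in the gas phase. The single point that comes next has a 13.5 kcal/mol reaction energy in electronic energy between the minima at the two ends of the path at B3LYP/def2-SVP//B3LYP-D3(BJ)/def2-SVP in the gas phase. For the third level the calculation finds a 14.2 kcal/mol reaction energy in electronic energy between the minima at the two ends of the path at M06-2X/def2-TZVP//B3LYP-D3(BJ)/def2-SVP in the gas phase. The fourth entry is a 15.0 kcal/mol reaction energy in electronic energy between the minima at the two ends of the path at ωB97M-V/def2-TZVP//B3LYP-D3(BJ)/def2-SVP in the gas phase.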